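`c1coc([C+]([CH:9]=[CH2:6])[CH:7]=[CH2:3])c1>>c1coc(C2=[CH:7][CH2:3][CH2:6][CH+:9]2)c1`

`CC(C)(C)[C+]([CH:9]=[CH2:6])[CH:7]=[CH2:3]>>CC(C)(C)C1=[CH:7][CH2:3][CH2:6][CH+:9]1`

The pair shown is made of two reactions of a single class: each time, from left to right as drawn, a 4 pi electrocyclic ring closure of a pentadienyl cation.

Both reactions share one carbon skeleton and one change of bonds. On the left-hand side of each stands an open-chain cation: an unlabelled central carbon with the formal positive charge carries two vinyl arms. One arm is the double bond between C7 and C3, the other the double bond between C9 and C6, with C3 and C6 as the methylene ends. On the right-hand side of each stands a cyclic cation. Its ring has five members, all of them carbon. The new bond is C6-C3, a single bond that joins the two methylene ends. C7-C3 drops to a single bond, and C6-C9 drops to a single bond. C7 has a double bond to the central carbon on the right-hand side, and the formal positive charge stands on C9. The one group changed is the substituent on the central carbon: in the 2-furyl member a 2-furyl ring, attached through the ring carbon next to its oxygen, and in the tert-butyl member a tert-butyl group, attached through its quaternary carbon. On both sides the group sits on that central carbon, next to C7 and C9. C3 and C6, the ends of the new bond, lie two bonds away from that carbon.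

What is compared throughout is the electronic reaction energy at B3LYP-D3(BJ)/def2-SVP; lower means further towards the negative; at 1.0 kcal/mol or less apart, two reaction energies are too close to call; right-hand side less left-hand side, taken between the reactant and the product, each at its lowest located minimum: that is either member's reaction energy; reactants and products keep their gas-phase structures, and the solvent model is applied to these in a single-point calculation.

The 2-furyl member's reaction energy in the gas phase amounts to -2.9 kcal/mol, the tert-butyl member's to -19.5 kcal/mol; the tert-butyl member's reaction energy is the lower of the two, by 16.6 kcal/mol.

The reaction energies in a conductor-like polarizable continuum model of acetonitrile are -8.0 kcal/mol (the 2-furyl member) and -22.4 kcal/mol (the tert-butyl member); the two differ by 14.4 kcal/mol, with the tert-butyl member the lower.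

The difference, the tert-butyl member's reaction energy less the 2-furyl member's, is what a formal exchange would cost or give: the tert-butyl member's reaction forwards together with the 2-furyl member's backwards.

The step from the gas phase to the conductor-like model of acetonitrile changes the reaction energy of the 2-furyl member by -5.1 kcal/mol and that of the tert-butyl member by -2.9 kcal/mol; the difference reads -16.6 kcal/mol in the gas phase and -14.4 kcal/mol in the conductor-like model of acetonitrile and so changes by 2.2 kcal/mol.

For 46 counted pairs from 33 reactions of the class, this change of medium shifts a reaction energy by 4.7 kcal/mol and the difference within a pair by 2.0 kcal/mol, median sizes; in eight pairs out of ten the difference changes by at most 3.7 kcal/mol; a lower member can be named in the gas phase in 44 pairs: in the conductor-like model of acetonitrile the same member is lower in 42, the other in none, and the call is too close in 2; the pairs counted for the class include this pair.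

In the case of one more pair from this class, no correction is applied: the difference in the gas phase is taken over in the conductor-like model of acetonitrile, and eight times out of ten that misses by 3.7 kcal/mol or less; the ranking is kept in 42 of 44 ranked pairs; one reaction energy alone shifts by 4.7 kcal/mol in the median, at least double the 2.0 kcal/mol of a difference; the accuracy of the continuum model is not what these counts test.

For this pair the rule is off by 2.2 kcal/mol, a miss within the 3.7 kcal/mol that covers eight pairs in ten; the ranking is the same both times: the tert-butyl member lies lower in the gas phase and in the conductor-like model of acetonitrile.

How often such an estimate holds was counted on some computed cases of the class; for further cases it may hold less often.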